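Which groups sit on the reacting atoms? The reactant is `C[Si](C)(C)[C@H:7]1[C:2](=O)[CH:4]=[C:8]1C1CC1`. Its ring holds four carbon atoms and carries one carbonyl group. C2 is the carbonyl carbon and is bonded to C4 and C7. C4 bears one hydrogen and is joined to C8 by the ring's double bond. C8 bears a cyclopropyl group. C7 bears one hydrogen and a trimethylsilyl group, and it closes the ring through its bonds to C2 and C8. C7 is also the one stereocentre. The mirror image `C[Si](C)(C)[C@@H:7]1[C:2](=O)[CH:4]=[C:8]1C1CC1` differs only in the sense drawn at C7.

Which bonds change? The reaction is `C[Si](C)(C)[C@H:7]1[C:2](=O)[CH:4]=[C:8]1C1CC1>>C[Si](C)(C)/[CH:7]=[C:8](/C1CC1)[CH:4]=[C:2]=O`. C2-C7 breaks and the ring opens. C2-C4 rises to a double bond, C8-C7 rises to a double bond, and C4-C8 drops to a single bond. C2 ends as the ketene carbon that carries the oxygen.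

Where, then, do the two paths part? They share all these bond changes and differ in the new alkene between C7 and C8. In the Z-alkene path, with product `C[Si](C)(C)/[CH:7]=[C:8](\[CH:4]=[C:2]=O)C1CC1`, the trimethylsilyl group on C7 and the ketene branch on C8 stand on the same side of that alkene. In the E-alkene path, with product `C[Si](C)(C)/[CH:7]=[C:8](/[CH:4]=[C:2]=O)C1CC1`, they stand on opposite sides. The cyclopropyl group stays on C8 in both.

What would the structures alone lead one to expect? The forecaster pictured the silyl group turning inward on the way to the Z-alkene and outward on the way to the E-alkene. It reasoned that the low-lying antibonding orbital of the silicon-carbon bond could accept density from the breaking C2-C7 bond on an inward turn. The forecaster argued that the forming ketene carbonyl would reinforce this effect. It mistakenly judged that the inward group would meet only the hydrogen on C4, when in fact that hydrogen points away and the group turns towards C2, and it held that the long silicon-carbon bond would keep the methyl groups clear. The forecaster expected that the Z-alkene path would have the lower barrier, and it guessed a size for the gap between the two paths.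

What follows is electronic energy at ωB97M-V/def2-TZVP on geometries from B3LYP-D3(BJ)/def2-SVP in the gas phase wherever nothing else is named, with each barrier counted from the reactant at its lowest located minimum. On the order of the two barriers, the blind forecast that the Z-alkene path would have the lower barrier holds: the barrier in electronic energy above the reactant at its lowest located minimum at ωB97M-V/def2-TZVP//B3LYP-D3(BJ)/def2-SVP in the gas phase on the E-alkene path, 27.5 kcal/mol, is higher than that on the Z-alkene path, 23.7 kcal/mol. The blind forecast of 2.5 kcal/mol for the gap by which the Z-alkene path would lie below the other, both barriers taken in electronic energy above the reactant at its lowest located minimum at ωB97M-V/def2-TZVP//B3LYP-D3(BJ)/def2-SVP in the gas phase, came out 1.3 kcal/mol too small, which counts as a hit.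

What verdict does that leave? In the calculation, the Z-alkene path is favoured over the E-alkene path, of the paths computed. Set side by side, the barrier in electronic energy above the reactant at its lowest located minimum at ωB97M-V/def2-TZVP//B3LYP-D3(BJ)/def2-SVP in the gas phase of the E-alkene path lies 3.8 kcal/mol above that of the Z-alkene path.

What about the far end of each path, with the ring open and each molecule relaxed? For the ketene products, the reaction energy in electronic energy between the separate, relaxed molecules of the two sides at ωB97M-V/def2-TZVP//B3LYP-D3(BJ)/def2-SVP in the gas phase on the Z-alkene path, 2.0 kcal/mol, and that on the E-alkene path, 2.9 kcal/mol, are about the same.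

Next come the transition states themselves. By bond order is meant the Wiberg bond order in the IAO basis, by charge the IAO charge, at B3LYP-D3(BJ)/def2-SVP. Where on each path does the saddle point stand? The transition state is central in both paths. How far has the breaking bond come there, and what charges do its two carbons carry? Here the calculation finds that the two paths are about the same in the share of its change in bond order that C2-C7 has made, the charge on C2 and the charge on C7, all at the transition state.

How far does the gap hang on the method used for the energies? The calculation adds that the barrier in electronic energy above the reactant at its lowest located minimum at B3LYP-D3(BJ)/def2-SVP in the gas phase on the Z-alkene path, 21.9 kcal/mol, is lower than that on the E-alkene path, 25.1 kcal/mol.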